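Problem. I am given `C[C:9]([O:7][C:4](C)(C)[CH2:6]O)=[CH2:3]>>C/[C:9](=[O+:7]/[C-:4](C)C)[CH2:3][CH2:6]O`. How high is the barrier of this step, and what is its reaction energy? Barriers are counted from the reactant as the data set optimised it on its own; unless something else is named they are given in electronic energy, in the gas phase, at B3LYP-D3/TZVP. The saddle point and the energies, at B3LYP-D3/TZVP, come from the RGD1 data set, which assigned the saddle point to this reaction with a trained classifier and reports no path followed from it at a DFT level; ours, on the data set's geometries, are the bond orders and charges, at B3LYP-D3(BJ)/def2-SVP.

I read the reactant. O7 sits between two carbons. One is C9, which carries a methyl group and a double bond to the methylene C3. The other is C4, which carries two methyl groups and C6. C6 is a methylene with a hydroxyl group on it.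

Now the product. C6 is bonded to C3. C4 has only its two methyl groups and O7, and it is drawn with a negative formal charge. O7 is drawn positive, with a double bond to C9.

So I list the changes. C6-C3 forms. C4-C6 breaks. C9-C3 drops to a single bond. The hydroxymethyl group changes its carbon partner, and nothing leaves the molecule: one reactant, one product.

What ring do the reacting atoms make? I count C6, C3, C9, O7, C4. Five atoms.

What do the two carbon-carbon contacts of C6 look like at the saddle point? The calculation gives C6-C3 at 2.09 Å and C4-C6 at 2.42 Å at the transition state.

How much bonding sits in those contacts? I need a definition here: by bond order is meant the Wiberg bond order in the IAO basis, by charge the IAO charge, at B3LYP-D3(BJ)/def2-SVP on the data set's geometries. The calculation gives a C6-C3 bond order of 0.49 at the transition state and a C4-C6 bond order of 0.36. As shares of the change: C6-C3 has made 50% of its change in bond order, and C4-C6 has made 65% of its change in bond order.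

What about the two bonds at the side of the ring? The calculation gives a C9-C3 bond order of 1.43 and a C4-O7 bond order of 1.10.

The product is drawn with separated charges. Where does charge sit at the saddle point? The calculation gives a charge of 0.13 e on C4 at the transition state, a charge of -0.10 e on C6 and a charge of -0.32 e on C3.

Where does the saddle point stand between the two sides? On that the calculation says that the transition state is central.

Now the energies. A carbon-carbon single bond is given up, another one is made, and a neutral ether is turned into a species with formal charges on O7 and C4. What does that cost between the two sides? The calculation gives a reaction energy of 53.7 kcal/mol in electronic energy at B3LYP-D3/TZVP in the gas phase (between the molecules of the two sides, each as the data set optimised it on its own).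

How high is the climb to the five-membered saddle point? The calculation gives an 83.9 kcal/mol barrier in electronic energy at B3LYP-D3/TZVP in the gas phase (above the reactant as the data set optimised it on its own).

And the way back? The calculation gives a reverse barrier in electronic energy at B3LYP-D3/TZVP in the gas phase (above the product as the data set optimised it on its own) that comes to 30.2 kcal/mol.

Answer: a barrier of 83.9 kcal/mol in electronic energy at B3LYP-D3/TZVP in the gas phase (above the reactant as the data set optimised it on its own); a reaction energy of 53.7 kcal/mol in electronic energy at B3LYP-D3/TZVP in the gas phase (between the molecules of the two sides, each as the data set optimised it on its own).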